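In the reaction `c1coc(/[CH:5]=[CH:7]\[O:9][CH2:4][C:6]#[CH:2])c1>>c1coc([C@H:5]([CH:2]=[C:6]=[CH2:4])[CH:7]=[O:9])c1`, a furan ring sits on C5 of the reactant, joined through the ring carbon next to the furan oxygen. C5 is one end of the carbon-carbon double bond C5-C7 and carries one hydrogen beside the furan ring. C7, the other end of that double bond, carries one hydrogen and the ether oxygen O9. O9 links C7 to the methylene carbon C4, which bears two hydrogens and no further group. C4 is bonded to C6, and C6 and C2 share the triple bond of a terminal alkyne, with one hydrogen on C2. The reactant is thus a propargyl ether whose oxygen stands on an alkene carbon, and that alkene bears the furan ring at its other end. The step drawn here, read from left to right, is a propargyl Claisen-type [3,3]-sigmatropic rearrangement to an allene.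

Read along the labels, the atoms C5, C7, O9, C4, C6 and C2 make an unbranched chain of six atoms in the reactant, with C5 and C2 at its two ends. C5-C2 forms, a new bond between the carbon bearing the furan ring and the alkyne carbon bearing hydrogen. O9-C4 breaks, which parts the oxygen from the methylene carbon. C7-O9 rises to a double bond, and C7, still bearing its hydrogen, becomes the carbon of an aldehyde group. C5-C7 drops to a single bond. C4-C6 rises to a double bond, and C6-C2, a triple bond in the reactant, becomes a double bond. C2, C6 and C4 therefore make up the allene unit of the product `[CH2:4]=[C:6]=[CH:2][C@H:5]([CH:7]=[O:9])c1ccco1`, with a methylene end at C4 and with C6 standing between the two double bonds. In that product, C5 bears four different groups: a hydrogen, the furan ring, the aldehyde carbon C7 and the allene carbon C2. C5 is therefore a stereocentre, drawn with one configuration, whereas the reactant has no stereocentre. The furan ring is drawn alike on both sides and stays attached to C5. At the saddle point the reacting atoms form a ring of six atoms: C5, C7, O9, C4, C6 and C2.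

Energies are electronic, at B3LYP-D3(BJ)/def2-SVP in the gas phase, counted from the minimum at the reactant end of the path; how far a bond has come means the share made of its change in Wiberg bond order between the path's two ends. 27.3 kcal/mol up to the saddle point, -16.8 kcal/mol from end to end of the path. At the saddle point C5-C2 measures 2.41 Å (bond order 0.23) and O9-C4 measures 1.96 Å (bond order 0.41). There the two forming and breaking bonds have come 40% of their way on the mean; in its class, 206 steps computed alike, the median is 39% and eight of ten lie between 35% and 40%: this step lies at the upper edge of that span, within a point of its end. Up to a reaction energy of -23.6 kcal/mol, their median, these steps make up the more downhill half, with saddle points at a median of 38%; the other half at 40%: in this class the bonds have come less far at the saddle points of the more downhill steps; this step is of the less downhill half. Three classes computed alike, in the order of their median reaction energies, each with that median and with the median of how far the bonds have come at its saddle points: a 1,3-dipolar cycloaddition of an azomethine imine to an alkene, 126 steps: -37.4 kcal/mol, 31%; this step's class, 206 steps: -23.6 kcal/mol, 39%; a 1,5-shift of an acyl group from oxygen to nitrogen, 35 steps: -6.4 kcal/mol, 37%. A next step of this step's class has 4 points to allow for around the class's median: eight of ten or more of its steps keep within that; less far the more downhill that next step is.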